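Question: which bonds change in the step drawn here, and what does the calculation give for its barrier?

In `c1cc([C@@H:1]2[CH:6]=[CH:2][CH2:9][N:8]=[N:3]2)ccn1>>c1cc(/[CH:1]=[CH:6]/[CH:2]=[CH2:9])ccn1.[N:3]#[N:8]`, a pyridine ring and one hydrogen sit on C1, and two hydrogens sit on C9. As drawn, from left to right, this step is a retro-Diels-Alder loss of dinitrogen from a 3,6-dihydropyridazine to a diene.

The reactant holds a six-membered ring of four carbons and two nitrogens, running C1, C6, C2, C9, N8, N3. Within that ring, C6-C2 is the carbon-carbon double bond and N8-N3 the nitrogen-nitrogen double bond. C1 is a stereocentre as drawn, bonded to N3, C6, hydrogen and the pyridine carbon para to the pyridine nitrogen. C1-N3 breaks and C9-N8 breaks, and N3 and N8 depart as dinitrogen, where N8-N3 is a triple bond. C1-C6 rises to a double bond, C2-C9 rises to a double bond, and C6-C2 drops to a single bond. The organic product is an open chain, C1, C6, C2, C9, with the pyridine ring on C1, a trans arrangement about C1-C6, and a methylene end at C9. C1 is no longer a stereocentre in this diene.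

One level serves throughout, B3LYP-D3(BJ)/def2-SVP, and the energies are electronic; a solvent model enters by single points alone, on the geometries optimised in the gas phase; the zero of every barrier is the reactant at its lowest located minimum. For this step the calculation gives a barrier of 5.9 kcal/mol in the gas phase and of 6.4 kcal/mol in a conductor-like polarizable continuum model of toluene; the shift with the change of medium is +0.5 kcal/mol. Looking at all 345 counted steps of this class, eight of ten shifts lie from +0.5 kcal/mol to +1.2 kcal/mol, around a median of +1.0 kcal/mol; this step belongs to those counted and lies at the lower edge of that span. Where a further step of this class comes in, the barrier in the conductor-like model of toluene is estimated as the one in the gas phase plus 1.0 kcal/mol; that estimate has a margin of 0.5 kcal/mol, the span's greatest distance from the median; the margin is on the shift alone, not on how true the continuum model is. For the step at hand, 5.9 kcal/mol plus 1.0 kcal/mol gives 6.9 kcal/mol; in the conductor-like model of toluene the calculation finds 6.4 kcal/mol, a distance of 0.5 kcal/mol, inside the margin; the barrier in the gas phase, left as it is, lies just as far from the value computed in the conductor-like model of toluene, 0.5 kcal/mol.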